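`[CH:3]#[N+:7][CH2-:1].CO/[CH:9]=[CH:8]/C#N`

Which groups sit at the reacting atoms of this step, and what margin do I keep on a further one of its kind?

Begin with the drawing, where a methoxy group stands on C9 and a cyano group on C8: `[CH:3]#[N+:7][CH2-:1].CO/[CH:9]=[CH:8]/C#N>>CO[C@H:9]1[CH:3]=[N:7][CH2:1][C@@H:8]1C#N`. As drawn, from left to right, this step is a 1,3-dipolar cycloaddition of a nitrile ylide to an alkene.

On the left, the ylide is a chain of three heavy atoms: C3 carries one hydrogen and is triple-bonded to N7, which bears the positive formal charge, and C1 is a methylene end with the negative formal charge. In the alkene, C9 and C8 each carry one hydrogen, and their two substituents are drawn trans across the double bond. On the right stands one neutral molecule, a five-membered ring with one nitrogen atom and one carbon-nitrogen double bond. C3-C9 is a new bond, and C1-C8 is a new bond. C9-C8 drops to a single bond, and C3-N7 drops to a double bond. No bond breaks as drawn. Both C9 and C8 are drawn as stereocentres in the product.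

Electronic energies in the gas phase are used throughout; by reaction energy is meant the difference between the separate, relaxed molecules of the two sides; both levels are run on one set of geometries, from B3LYP-D3(BJ)/def2-SVP. The reaction energy of this step is -60.2 kcal/mol at B3LYP-D3(BJ)/def2-SVP, -56.9 kcal/mol at B3LYP-D3(BJ)/def2-TZVP; that is a shift of +3.3 kcal/mol. In this class, with 262 steps counted, the median shift is +4.9 kcal/mol and eight of ten fall between +4.1 kcal/mol and +5.8 kcal/mol; this step is among those counted and lies under that span. For a further step of this class, add 4.9 kcal/mol to its reaction energy at B3LYP-D3(BJ)/def2-SVP to estimate the one at B3LYP-D3(BJ)/def2-TZVP, give or take 0.9 kcal/mol, as far as that span reaches from the median; such a margin covers the move from one level to the other and says nothing of the error left at the second. On this step: -60.2 kcal/mol plus 4.9 kcal/mol gives -55.3 kcal/mol, where B3LYP-D3(BJ)/def2-TZVP gives -56.9 kcal/mol; the two values lie 1.6 kcal/mol apart, outside the margin. This step's reaction energy is better taken from ωB97M-V/def2-TZVP, which on the same geometries gives -68.6 kcal/mol.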